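Two bonds are at issue in the step `CC(=O)O[C:2]1=[CH:5]CCC[C@@H:3]1[N:7]=[N+:8]=[N-:9]>>CC(=O)O[C:2]1=[CH:3]CCC[C@H:5]1[N:9]=[N+:8]=[N-:7]`: N9-C5 forms and N7-C3 breaks. As drawn, from left to right, this step is a [3,3]-sigmatropic shift of an allylic azide (Winstein rearrangement). The two sides of this step are mirror images of one molecule, which a drawing without stereo marks does not show: the step is degenerate.

The ring of the drawn molecule has six carbon atoms, three of them methylene groups in a row. In `CC(=O)O[C:2]1=[CH:5]CCC[C@@H:3]1[N:7]=[N+:8]=[N-:9]`, C2 carries the oxygen of the ester group and is double-bonded to C5, which bears one hydrogen. C3, the other ring neighbour of C2, bears one hydrogen and the azide group, attached through N7; N8 is the middle atom of that chain and N9 its free end. The formal charges sit on the chain as well: N8 is positive and N9 negative. In `CC(=O)O[C:2]1=[CH:3]CCC[C@H:5]1[N:9]=[N+:8]=[N-:7]`, the azide group stands on C5, attached through N9, and N7 is the free end, now with the negative charge. C3-C2 rises to a double bond and C2-C5 drops to a single bond. C2 stands between C3 and C5 in the drawn ring, and the ester group stays on C2 in both drawings. C3 and C5 each keep their one hydrogen and their link to the methylene groups.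

The drawings leave the energies open, along with the sequence of the two bond changes. An account of the path needs its conventions: unless something else is named, an energy here is an electronic energy at B3LYP-D3(BJ)/def2-SVP in the gas phase, and a barrier is counted from the minimum at the reactant end of the path. The bond orders are of Wiberg's kind, in the IAO basis. The calculation finds that the path runs in one stage.

Along it, the atom pairs to watch are N9 with C5 and N7 with C3. In the calculation, at 23% of the stretch of the path in which the bonds change the electronic energy at B3LYP-D3(BJ)/def2-SVP in the gas phase is 20.7 kcal/mol above the minimum at the reactant end of the path, with N9-C5 at 2.44 Å (bond order 0.12), N7-C3 at 1.81 Å (0.64).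

Where does the transition state lie? The transition state comes at 48% of the stretch of the path in which the bonds change. Judged by how far the bond changes have come at the transition state, 48% on average (under 40% early, over 60% late), the transition state is central; the per cent of the stretch says where it lies on the way, which is another measure.

How high does it stand? Its height comes out as a barrier of 26.1 kcal/mol in electronic energy above the minimum at the reactant end of the path at B3LYP-D3(BJ)/def2-SVP in the gas phase. Beside that figure stands a barrier of 27.0 kcal/mol in electronic energy above the minimum at the reactant end of the path at ωB97M-V/def2-TZVP//B3LYP-D3(BJ)/def2-SVP in the gas phase.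

The same pairs, N9 with C5 and N7 with C3, come up once more: at 49% of the stretch of the path in which the bonds change the electronic energy at B3LYP-D3(BJ)/def2-SVP in the gas phase is 26.1 kcal/mol above the minimum at the reactant end of the path, with N9-C5 at 2.16 Å (bond order 0.32), N7-C3 at 2.16 Å (0.32). The point at 49% of that stretch is not the path's end: its energy stands 25.4 kcal/mol above the minimum at the product end of the path. For the step overall, the calculation has a reaction energy of 0.7 kcal/mol in electronic energy between the minima at the two ends of the path at B3LYP-D3(BJ)/def2-SVP in the gas phase.

Do N7-C3 and N9-C5 change together or one after the other? Along the path N7-C3 changes before N9-C5. N7-C3 is half changed at 37% of the stretch of the path in which the bonds change, and N9-C5 is half changed at 62% of that stretch.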